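`COC(=O)[c:7]1c(=O)o[cH:6][cH:2][cH:1]1.C[C:9](CO)=[CH2:3]`

Which bonds have to be made and which broken, around C7, C3, C6 and C9? You read that off the step as drawn: `COC(=O)[c:7]1c(=O)o[cH:6][cH:2][cH:1]1.C[C:9](CO)=[CH2:3]>>COC(=O)[C@@:7]12C(=O)O[C@@H:6]([CH:2]=[CH:1]1)[C@:9](C)(CO)[CH2:3]2`. As drawn, from left to right, this step is a Diels-Alder reaction of a 2-pyrone with an alkene.

What do you have on the left? The pyrone, `COC(=O)c1cccoc1=O`, is a six-membered ring with one ring oxygen and a ring carbonyl next to that oxygen, and it carries a methyl ester group. Its partner, `C=C(C)CO`, is an open-chain alkene with one carbon-carbon double bond and a hydroxyl group on a side arm.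

Where are the reacting atoms? C7 is the ring carbon that bears the methyl ester group, and it stands next to the ring carbonyl. C6 is the ring carbon bonded to the ring oxygen, and it bears one hydrogen. Between them lie C1 and C2, each with one hydrogen. On the alkene, C3 is the methylene end, and C9 bears a methyl group and a hydroxymethyl group.

What is made? Two bonds form: C7-C3 and C6-C9. What is broken? As drawn, no pair of atoms comes apart; what you lose are double bonds. C3-C9 drops to a single bond. In the ring, C7-C1 drops to a single bond, and C2-C6 drops to a single bond. C1-C2 rises to a double bond.

And the right-hand side? The product, `COC(=O)[C@:7]12[CH:1]=[CH:2][C@H:6](OC1=O)[C@:9](C)(CO)[CH2:3]2`, is a bridged bicyclic lactone. C7 and C6 are its bridgeheads, and three bridges join them: C1 and C2 with their double bond, C3 and C9, and the ring carbonyl with the ring oxygen.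

One set of geometries, optimised at B3LYP-D3(BJ)/def2-SVP, serves both levels; reaction energies are differences between the separate, relaxed molecules of the two sides; all energies are electronic energies in the gas phase. At B3LYP-D3(BJ)/def2-SVP this step's reaction energy is -27.5 kcal/mol; at ωB97M-V/def2-TZVP it is -32.3 kcal/mol: a shift of -4.8 kcal/mol. Among the 317 steps counted for this class, the shift has its median at -5.2 kcal/mol; -6.4 kcal/mol to -4.2 kcal/mol holds eight of ten; this step is among those counted and lies inside that span. On a further step of the class, its reaction energy at B3LYP-D3(BJ)/def2-SVP less 5.2 kcal/mol stands for the one at ωB97M-V/def2-TZVP, with a margin of 1.2 kcal/mol, as far as that span reaches from the median; that margin is on the change of level alone. On this step: -27.5 kcal/mol less 5.2 kcal/mol gives -32.7 kcal/mol, against -32.3 kcal/mol at ωB97M-V/def2-TZVP; the difference, 0.4 kcal/mol, is inside the margin.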